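In `CO[C:11]1=[CH:3][CH2:7][CH2:6][CH:9]=[C:5]1C.N#C/[CH:12]=[CH:13]\C#N>>CO[c:11]1[cH:3][cH:7][cH:6][cH:9][c:5]1C.N#C[CH2:12][CH2:13]C#N`, the bonds H7-C7 and C6-H6 have to break and the bonds H7-C12 and H6-C13 have to form: how high is the barrier of this step?

The step drawn here, read from left to right, is a transfer of two hydrogens from a dihydroarene to an alkene, drawn as one step.

Let us read the two molecules from the drawing. The first, `CO[C:11]1=[CH:3][CH2:7][CH2:6][CH:9]=[C:5]1C`, is a six-membered carbon ring running C11, C3, C7, C6, C9, C5 and back to C11. It holds two ring double bonds, one between C11 and C3 and one between C9 and C5. Between them lie C7 and C6, two neighbouring ring carbons joined by a single bond, each bearing two hydrogens: H7 is one of the pair on C7, and H6 is one of the pair on C6. C11 carries a methoxy group, and C5, its ring neighbour, carries a methyl group. The second molecule, `N#C/[CH:12]=[CH:13]\C#N`, is an alkene with a double bond between C12 and C13; each of these carbons bears one hydrogen and one cyano group, and the two cyano groups are drawn cis.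

H7 passes from C7 to C12, and H6 passes from C6 to C13. C12-C13 drops to a single bond, and C12 and C13 each now bear two hydrogens, which gives the open chain `N#CCCC#N`, with a cyano group at each end. In `CO[c:11]1[cH:3][cH:7][cH:6][cH:9][c:5]1C` the new feature is a benzene ring: C7-C6, C7-C3 and C6-C9 gain double-bond character, and C7 and C6 each bear one hydrogen.

One level throughout, B3LYP-D3(BJ)/def2-SVP, geometries and harmonic frequencies included; 298.15 K, ideal gases at 1 atm each; in this class two molecules meet at the saddle point; each barrier is taken from the separated molecules. To the electronic barrier are added the changes in zero-point energy and thermal enthalpy and the entropy term, which is minus the temperature times the change in entropy. A barrier of 24.4 kcal/mol in free energy stands beside this step's electronic barrier of 14.9 kcal/mol: the correction is +9.5 kcal/mol. Two molecules become one unit at the saddle point, so free motion turns into vibration: the entropy term alone comes to +12.8 kcal/mol. The corrections of 50 counted steps of the class have a median of +8.7 kcal/mol; four fifths lie from +8.4 kcal/mol to +9.8 kcal/mol; the step told here lies inside that range. The class's lesson for a further step: electronic barrier plus 8.7 kcal/mol for the barrier in free energy; a margin of 1.1 kcal/mol covered at least four in five counted steps. For this step the sum is 23.6 kcal/mol, the computed barrier 24.4 kcal/mol: a gap of 0.8 kcal/mol, inside the margin. B3LYP-D3(BJ)/def2-SVP puts this step's electronic barrier too low: on the same geometries ωB97M-V/def2-TZVP gives 27.3 kcal/mol.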